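When this cyano-bearing chain closes a ring onto the thiophene aldehyde, how high is the barrier and what does the transition state look like?

That is a good question to take slowly, and it helps to begin with what the forecaster could see and what it could not. It had the two structures, the list of bonds that change, the level, the medium and the question itself. It had no number from the calculation: no energy and no distance.

Let us look at the same drawings. Partner A is `[CH2:6]=[CH:9]/[CH:5]=[CH:4]/C#N`, which bears C4, C5, C6 and C9, and partner B is `[O:7]=[CH:2]c1cccs1`, which bears C2 and O7. The chain of partner A runs C4, C5, C9, C6, with double bonds at C4-C5 and C9-C6 and a cyano group on C4. Partner B carries a thiophene ring on C2, and C2 is double-bonded to O7. Two bonds form, C4-C2 and C6-O7, and a ring of six atoms closes in the product. In the same step C5-C9 rises to a double bond, while C4-C5, C9-C6 and C2-O7 each drops to a single bond. The path studied is the exo one, and the reacting atoms form a ring of six atoms at the transition state.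

The forecaster reasoned that the match between the partners would be poor. It thought the cyano group would draw electron density from the chain and make it a weaker nucleophile. It thought the carbonyl group would be electron-poor too, and that the thiophene ring would donate into it and dull its electrophilicity. The forecaster concluded that neither partner would be strongly activated toward the other, and it expected this to show in the barrier.

On the geometry, the forecaster reasoned that the carbonyl carbon C2 would be the natural electrophilic site. It judged that C4 would be the more polarizable carbon end despite its cyano group. The forecaster argued that carbon-carbon bond formation should run ahead of carbon-oxygen bond formation, because the oxygen lone pairs should make the developing bond softer and longer. So it expected C4-C2 to be the short contact at the transition state, and it expected C6-O7 to be the long one. The forecaster concluded from the barrier and the partial bonds it pictured that the transition state would be central.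

Now let us turn to the calculation, one item at a time. What follows is electronic energy at ωB97M-V/def2-TZVP on geometries from B3LYP-D3(BJ)/def2-SVP in the gas phase wherever nothing else is named, with each barrier counted from the separated molecules. The climb can be split into the distortion of each partner and the interaction between the two distorted partners. The 27.9 kcal/mol of electronic energy to distort partner A, the 8.1 kcal/mol of electronic energy to distort partner B and the electronic interaction energy of -15.8 kcal/mol between them add up to the barrier of 20.2 kcal/mol in electronic energy above the separated molecules at B3LYP-D3(BJ)/def2-SVP in the gas phase. The barrier that answers your question is a 26.5 kcal/mol barrier in electronic energy above the separated molecules at ωB97M-V/def2-TZVP//B3LYP-D3(BJ)/def2-SVP in the gas phase. The blind forecast of 33.0 kcal/mol for the barrier in electronic energy above the separated molecules at ωB97M-V/def2-TZVP//B3LYP-D3(BJ)/def2-SVP in the gas phase lies 6.5 kcal/mol over the calculated value. Past the saddle point, the step as a whole comes with a reaction energy in electronic energy between the separate, relaxed molecules of the two sides at ωB97M-V/def2-TZVP//B3LYP-D3(BJ)/def2-SVP in the gas phase that comes to -20.2 kcal/mol.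

Next come the shape of the path and the two contacts. The path runs in one stage. Along that path the calculation has C4-C2 measuring 1.56 Å at the product end of the path and C4-C2 measuring 2.33 Å at the transition state. The forecast of 2.08 Å for C4-C2 is 0.25 Å shorter than the calculated value. For the carbon-oxygen contact, the optimised structures have C6-O7 measuring 1.41 Å at the product end of the path and C6-O7 measuring 1.78 Å at the transition state. The forecast of 2.45 Å for C6-O7 is 0.67 Å longer than the calculated value.

Distances alone leave open how far each bond has come, so we need one further measure. By bond order is meant the Wiberg bond order in the IAO basis, by charge the IAO charge, at B3LYP-D3(BJ)/def2-SVP. The bond order of C6-O7 at the transition state, 0.53, is larger than that of C4-C2, 0.30. On a common scale, C4-C2 stands at 32% of its change in bond order at the transition state, and C6-O7 stands at 55% of its change in bond order. The blind forecast that carbon-carbon bond formation would run ahead does not hold: the carbon-oxygen bond leads. The bonds that were already there have changed as well. The chain of partner A shows a bond order of 1.48 for C5-C9, a bond order of 1.38 for C4-C5 and a bond order of 1.31 for C9-C6. The carbonyl of partner B shows a bond order of 1.38 for C2-O7. Seen over the whole ring, the two forming bonds have made 44% of their change in bond order on average, with a synchronicity of 0.75 at the transition state. The blind forecast that the transition state would be central holds: the transition state is central.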